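`Brc1ccc(C(c2ccc(Br)cc2)[S@H+:3][SiH2-:8])cc1>>Brc1ccc(C(c2ccc(Br)cc2)[S:3][SiH3:8])cc1`

`CCC(CC)[S@@H+:3][SiH2-:8]>>CCC(CC)[S:3][SiH3:8]`

Each of the two reactions drawn here, read from left to right, is a shift of a hydrogen from sulfur to silicon in the Lewis adduct of a silylene with a single thiol molecule, the second half of the insertion into the S-H bond, computed in the gas phase.

The single change between the two structures lies in the pair of groups on the carbon atom bonded to S3: the 4-bromophenyl member carries two 4-bromophenyl rings on that carbon, each ring with one bromine atom, and the ethyl member carries two ethyl groups there. In both members, that carbon also bears one hydrogen. In each reactant, S3 is bonded to three partners: that carbon, H3 and Si8. S3 carries a formal positive charge. Si8 is bonded to S3 and to two hydrogens of its own, and it carries a formal negative charge. The reacting atoms are the same in both members. The Si8-H3 bond forms and the S3-H3 bond breaks in the same step, so H3 passes from S3 to Si8. S3 and Si8 are bonded on both sides of the arrow. Neither varied group holds a bond that forms or breaks. Each group sits on the carbon next to S3, an atom that loses a bond, and two atoms away from Si8, an atom that gains one. Each product has no formal charges: S3 is bonded only to the carbon and to Si8, and Si8 bears three hydrogens, the former H3 among them. The product of the 4-bromophenyl member keeps its two rings, and the product of the ethyl member keeps its two ethyl groups.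

The level and the medium stay the same throughout: B3LYP-D3(BJ)/def2-SVP, in the gas phase; both kinds of energy rest on the geometries computed at B3LYP-D3(BJ)/def2-SVP, and the harmonic frequencies are computed there too; gaps of 1.0 kcal/mol or less are left uncalled; either member's barrier starts from the reactant at its lowest located minimum; a zero-point-corrected energy holds the electronic energy and the zero-point energy of the harmonic vibrations.

In electronic energy, the 4-bromophenyl member has a barrier of 14.7 kcal/mol and the ethyl member one of 16.3 kcal/mol: the 4-bromophenyl member has the lower barrier, by 1.6 kcal/mol.

In the zero-point-corrected energy the barrier is 12.2 kcal/mol for the 4-bromophenyl member and 14.1 kcal/mol for the ethyl member; between the two lies a gap of 1.9 kcal/mol, the 4-bromophenyl member being the lower.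

From electronic energy to the zero-point-corrected energy the 4-bromophenyl member's barrier moves by -2.5 kcal/mol and the ethyl member's by -2.2 kcal/mol: the gap (the ethyl member's barrier less the 4-bromophenyl member's) goes from +1.6 kcal/mol to +1.9 kcal/mol and so moves by 0.3 kcal/mol.

Over 123 counted pairs, made of 117 reactions of this class, a barrier's move has a median size of 2.3 kcal/mol, a gap's move one of 0.1 kcal/mol, and eight of ten gaps move by no more than 0.2 kcal/mol; taken over the 50 pairs whose gap is called in electronic energy: the same order in the zero-point-corrected energy in 49, the other order in none, too close to call in 1; this pair is among those counted.

Should a further pair of this class come up, the gap in the zero-point-corrected energy is estimated as the gap in electronic energy, plus or minus 0.2 kcal/mol in eight cases of ten; against a gap's 0.1 kcal/mol, a barrier's own median move is 2.3 kcal/mol: twice as much or more; these numbers are on the change of the kind of energy alone, not on how true the harmonic treatment is.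

This pair's own move of the gap, 0.3 kcal/mol, lies beyond the 0.2 kcal/mol that covers eight cases of ten; the 4-bromophenyl member has the lower barrier in electronic energy and in the zero-point-corrected energy alike: the order holds.

How often such an estimate holds was counted on some computed cases of the class; for further cases it may hold less often.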